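Student: How high is the barrier for this azide and this alkyne, and how much does that number depend on the level of theory?

Let us start with the drawing and take the reacting atoms in turn. Here is the reaction: `COC(=O)C[N:9]=[N+:5]=[N-:8].FC(F)(F)C[C:3]#[CH:2]>>COC(=O)C[n:9]1[n:5][n:8][c:3](CC(F)(F)F)[cH:2]1`. In the azide, N9 carries a methylene group, and that methylene is joined to a methyl ester group. N8 is the terminal nitrogen, and N5 stands between the two. In the alkyne, C2 is the end carbon and bears a hydrogen, while C3 carries a methylene group joined to a trifluoromethyl group. Two new bonds appear in the product: N9-C2 forms and N8-C3 forms, so a five-membered ring closes, made of N9, N5, N8, C3 and C2.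

The step drawn here, read from left to right, is a 1,3-dipolar cycloaddition of an azide to an alkyne.

Two questions are open. How high does the saddle point of this step stand above the separated molecules? And how far apart are the numbers from one level to the next?

The saddle point and the minima on both sides were optimised at B3LYP-D3(BJ)/def2-SVP, and every other level here is a single point on those geometries. Here the level is B3LYP-D3(BJ)/def2-SVP in the gas phase, energies are told in electronic energy and a barrier is measured from the separated molecules, save where something else is named.

For the saddle point itself, the calculation has a 12.9 kcal/mol barrier at B3LYP-D3(BJ)/def2-SVP in the gas phase, in electronic energy, above the separated molecules. The first single point brings a 17.1 kcal/mol barrier at M06-2X/6-31G(d)//B3LYP-D3(BJ)/def2-SVP in the gas phase, in electronic energy, above the separated molecules. The second brings an 18.2 kcal/mol barrier at ωB97X-D/6-311+G(d,p)//B3LYP-D3(BJ)/def2-SVP in the gas phase, in electronic energy, above the separated molecules.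

Now the product side, with the ring closed. The optimised structures give a -77.5 kcal/mol reaction energy at B3LYP-D3(BJ)/def2-SVP in the gas phase, in electronic energy, between the separate, relaxed molecules of the two sides. The first single point comes to a -81.9 kcal/mol reaction energy at M06-2X/6-31G(d)//B3LYP-D3(BJ)/def2-SVP in the gas phase, in electronic energy, between the separate, relaxed molecules of the two sides, and the second to a -78.1 kcal/mol reaction energy at ωB97X-D/6-311+G(d,p)//B3LYP-D3(BJ)/def2-SVP in the gas phase, in electronic energy, between the separate, relaxed molecules of the two sides.

That leaves your second question, so back to the saddle point, with the single points in the same order. From B3LYP-D3(BJ)/def2-SVP to M06-2X/6-31G(d)//B3LYP-D3(BJ)/def2-SVP the barrier, counted from the separated molecules, rises by 4.2 kcal/mol; both barriers are in electronic energy in the gas phase. For the second single point, from B3LYP-D3(BJ)/def2-SVP to ωB97X-D/6-311+G(d,p)//B3LYP-D3(BJ)/def2-SVP the barrier, counted from the separated molecules, rises by 5.3 kcal/mol; both barriers are in electronic energy in the gas phase.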